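A: In `O=[c:4]1[o:3][c:8](-c2ccc(-c3ccccn3)cc2)[n:2][s:1]1` the five-membered ring runs S1, N2, C8, O3, C4. C8 carries a benzene ring, and that ring bears a pyridine ring para to C8. C4 carries the exocyclic oxygen and sits between O3 and S1.

B: Which bonds have to change?

A: C8-O3 and S1-C4 break in the same step, and the ring opens to `O=[C:4]=[O:3]` and `[S-:1][N+:2]#[C:8]c1ccc(-c2ccccn2)cc1`. C4-O3 gains double-bond character, and C8-N2 ends as the triple bond drawn in the product.

B: Where was the saddle point found?

A: The saddle point and the minima on both sides were optimised at B3LYP-D3(BJ)/def2-SVP. Every other level is a single point on those geometries.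

B: Then two questions are open. How far does the barrier differ from level to level, and how far does the reaction energy?

A: Take the barrier, and fix the convention: unless something else is named, an energy here is an electronic energy at B3LYP-D3(BJ)/def2-SVP in the gas phase, and a barrier is counted from the reactant at its lowest located minimum. Begin with the plain B3LYP level on its small basis set: set against B3LYP-D3(BJ)/def2-SVP, B3LYP/6-31G(d)//B3LYP-D3(BJ)/def2-SVP moves the barrier, counted from the reactant at its lowest located minimum, by 0.6 kcal/mol, which counts as about the same, both in electronic energy in the gas phase.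

B: And the next level on that basis set?

A: Set against B3LYP-D3(BJ)/def2-SVP, B3LYP-D3(BJ)/6-31G(d)//B3LYP-D3(BJ)/def2-SVP moves the barrier, counted from the reactant at its lowest located minimum, by 0.4 kcal/mol, which counts as about the same, both in electronic energy in the gas phase.

B: What about another basis set under the same name of functional?

A: Set against B3LYP-D3(BJ)/def2-SVP, B3LYP-D3(BJ)/def2-TZVP//B3LYP-D3(BJ)/def2-SVP moves the barrier, counted from the reactant at its lowest located minimum, by 0.6 kcal/mol, which counts as about the same, both in electronic energy in the gas phase.

B: Now another functional on that basis set.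

A: Set against B3LYP-D3(BJ)/def2-SVP, PBE0-D3(BJ)/def2-TZVP//B3LYP-D3(BJ)/def2-SVP raises the barrier, counted from the reactant at its lowest located minimum, by 7.0 kcal/mol, both in electronic energy in the gas phase.

B: And the last level?

A: Set against B3LYP-D3(BJ)/def2-SVP, ωB97X-D/def2-TZVP//B3LYP-D3(BJ)/def2-SVP raises the barrier, counted from the reactant at its lowest located minimum, by 7.0 kcal/mol, both in electronic energy in the gas phase.

B: What are the barriers themselves, level by level?

A: With the saddle point and the minima on both sides kept as optimised at B3LYP-D3(BJ)/def2-SVP, the barrier in electronic energy above the reactant at its lowest located minimum in the gas phase comes to 33.4 kcal/mol at B3LYP-D3(BJ)/def2-SVP, 33.9 kcal/mol at B3LYP/6-31G(d), 33.8 kcal/mol at B3LYP-D3(BJ)/6-31G(d), 32.7 kcal/mol at B3LYP-D3(BJ)/def2-TZVP, 40.3 kcal/mol at PBE0-D3(BJ)/def2-TZVP and 40.4 kcal/mol at ωB97X-D/def2-TZVP.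

B: Now the reaction energies, in the same order.

A: For the loss of the ring, the step carries a 14.2 kcal/mol reaction energy in electronic energy between the separate, relaxed molecules of the two sides at B3LYP-D3(BJ)/def2-SVP in the gas phase. Beside it stands a 10.0 kcal/mol reaction energy in electronic energy between the separate, relaxed molecules of the two sides at B3LYP/6-31G(d)//B3LYP-D3(BJ)/def2-SVP in the gas phase. Then comes a 14.8 kcal/mol reaction energy in electronic energy between the separate, relaxed molecules of the two sides at B3LYP-D3(BJ)/6-31G(d)//B3LYP-D3(BJ)/def2-SVP in the gas phase. The calculation then brings an 11.3 kcal/mol reaction energy in electronic energy between the separate, relaxed molecules of the two sides at B3LYP-D3(BJ)/def2-TZVP//B3LYP-D3(BJ)/def2-SVP in the gas phase.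

B: And the two remaining levels?

A: One of them gives a 20.7 kcal/mol reaction energy in electronic energy between the separate, relaxed molecules of the two sides at PBE0-D3(BJ)/def2-TZVP//B3LYP-D3(BJ)/def2-SVP in the gas phase. The other gives a 16.7 kcal/mol reaction energy in electronic energy between the separate, relaxed molecules of the two sides at ωB97X-D/def2-TZVP//B3LYP-D3(BJ)/def2-SVP in the gas phase.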